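`C[C@:9]1(c2cccnc2)[CH2:7][O:4][C:6]1=O`

The labelled drawing puts a methyl group and a pyridine ring on C9, a methylene group at C7 and a carbonyl oxygen on C6: `C[C@:9]1(c2cccnc2)[CH2:7][O:4][C:6]1=O>>C[C:9](c1cccnc1)=[C:6]=O.[CH2:7]=[O:4]`.

As drawn, from left to right, this step is a [2+2] cycloreversion of a beta-lactone to a ketene and a carbonyl compound.

What is the molecule on the left? It is a beta-lactone, a four-membered ring of three carbons and one oxygen. The pyridine nitrogen stands meta to the ring carbon attached to C9, and C9 is the one stereocentre drawn. O4 is the ring oxygen of the ester.

Which bonds are gone on the right? Two bonds break: C9-C7 and O4-C6. These are opposite edges of the ring, so the ring comes apart into two pieces of two ring atoms each, one holding C9 and C6, the other holding C7 and O4.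

Which bonds are new on the right? C9-C6 rises to a double bond, and C7-O4 rises to a double bond.

What are the two molecules on the right? C9 and C6, with the carbonyl oxygen on C6, make up the ketene `C[C:9](=[C:6]=O)c1cccnc1`. C6 is its central carbon, double-bonded on both sides, and C9 is no longer a stereocentre. C7 and O4 make up formaldehyde, `C=O`.

Both reaction energies are differences between the separate, relaxed molecules of the two sides, product side less reactant side; everything here is at B3LYP-D3(BJ)/def2-SVP in the gas phase, the geometries and harmonic frequencies too; the class is one in which one molecule becomes two.

A correction of -5.2 kcal/mol leads from this step's reaction energy of 35.1 kcal/mol in electronic energy to 29.9 kcal/mol with zero-point energy.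

Every vibration keeps some energy even at absolute zero, its zero-point energy; one molecule ends as two, so some vibrations have turned into free motion, and the product side holds less zero-point energy.

Over 8,144 computed steps of every class in which one molecule becomes two (up to 24 non-hydrogen atoms), the median correction is -3.8 kcal/mol, four in five from -5.0 kcal/mol to -2.4 kcal/mol; without a class to go by, the estimate is the electronic reaction energy less 3.8 kcal/mol, give or take 1.4 kcal/mol.

For the 167 steps counted in this class alone the correction has a median of -5.1 kcal/mol and spans -5.8 kcal/mol to -4.6 kcal/mol in four cases of five; the step told here stands inside that range.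

The finer rule puts the reaction energy with zero-point energy of a further step of the class at its electronic reaction energy less 5.1 kcal/mol, margin 0.7 kcal/mol (how far that range reaches from its median); it is the correction's spread that the margin measures: how accurate the reaction energy is at this level is another matter.

Worked on this step, the rule by the count of molecules gives 31.3 kcal/mol; computed: 29.9 kcal/mol; 1.4 kcal/mol apart, inside the count's margin of 1.4 kcal/mol.

Worked with the class's median, 35.1 kcal/mol less 5.1 kcal/mol comes to 30.0 kcal/mol, 0.1 kcal/mol from the computed 29.9 kcal/mol, inside the class's margin of 0.7 kcal/mol; the nearer estimate is the class's.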